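Look first at what sits on the reacting atoms in `C[Si](C)(C)[c:2]1o[cH:4][cH:9][cH:5]1.FC[CH:3]=[O:8]>>C[Si](C)(C)[C@@:2]12O[C@@H:4]([CH:9]=[CH:5]1)[C@@H:3](CF)[O:8]2`. C2 of the furan ring carries the trimethylsilyl group and is bonded to the ring oxygen and to C5. C4, on the other side of that ring oxygen, carries a hydrogen. On the aldehyde, C3 carries a hydrogen and the fluoromethyl group, and it is double-bonded to O8.

Which bonds must change? Two bonds form: C4-C3 and C2-O8. C3-O8 drops to a single bond. C4-C9 and C5-C2 drop to single bonds, and C9-C5 rises to a double bond. The step drawn here, read from left to right, is a hetero-Diels-Alder reaction of a diene with a heterodienophile.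

The saddle point and the minima on both sides were optimised at B3LYP-D3(BJ)/def2-SVP, in gas phase. At the saddle point the reacting atoms form a ring of six atoms, and the shape is endo. Every other level you meet today is a single point on those structures. So two questions are open for you. How high is the barrier at each level? And how far does each number lie from the one at the level of the geometry?

What follows is electronic energy at B3LYP-D3(BJ)/def2-SVP in the gas phase, with each barrier counted from the separated molecules, wherever nothing else is named. Where do we start? The calculation opens with a 16.6 kcal/mol barrier above the separated molecules, in electronic energy at B3LYP-D3(BJ)/def2-SVP in the gas phase. Now keep the functional and change the basis set, and you have a 21.8 kcal/mol barrier above the separated molecules, in electronic energy at B3LYP-D3(BJ)/def2-TZVP//B3LYP-D3(BJ)/def2-SVP in the gas phase. Then keep that basis set and change the functional, which brings you to a 22.8 kcal/mol barrier above the separated molecules, in electronic energy at ωB97X-D/def2-TZVP//B3LYP-D3(BJ)/def2-SVP in the gas phase.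

Now the two ends of the step, in the same order of levels. You begin with a reaction energy of 6.4 kcal/mol between the separate, relaxed molecules of the two sides, in electronic energy at B3LYP-D3(BJ)/def2-SVP in the gas phase. Next stands a reaction energy of 12.1 kcal/mol between the separate, relaxed molecules of the two sides, in electronic energy at B3LYP-D3(BJ)/def2-TZVP//B3LYP-D3(BJ)/def2-SVP in the gas phase. The third level gives a reaction energy of 7.7 kcal/mol between the separate, relaxed molecules of the two sides, in electronic energy at ωB97X-D/def2-TZVP//B3LYP-D3(BJ)/def2-SVP in the gas phase.

Back to the saddle point, then, and to the second question. How far does each single point lie from the starting level? Going from B3LYP-D3(BJ)/def2-SVP to B3LYP-D3(BJ)/def2-TZVP//B3LYP-D3(BJ)/def2-SVP, in electronic energy in the gas phase, raises the barrier, counted from the separated molecules, by 5.2 kcal/mol. And for the third level, going from B3LYP-D3(BJ)/def2-SVP to ωB97X-D/def2-TZVP//B3LYP-D3(BJ)/def2-SVP, in electronic energy in the gas phase, raises the barrier, counted from the separated molecules, by 6.2 kcal/mol.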